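`C/[N+:7]([CH2-:5])=[CH:4]/C#N.FC(F)(F)[C:2]#[CH:3]`

The bonds to be made are C4-C3 and C5-C2, as the two sides of `C/[N+:7]([CH2-:5])=[CH:4]/C#N.FC(F)(F)[C:2]#[CH:3]>>C[N:7]1[CH2:5][C:2](C(F)(F)F)=[CH:3][C@H:4]1C#N` show them. The step drawn here, read from left to right, is a 1,3-dipolar cycloaddition of an azomethine ylide to an alkyne.

The ylide on the left has a reacting chain of three atoms, C5, N7 and C4. C5 is a methylene end with a formal negative charge, N7 carries the formal positive charge and a methyl group, and C4 bears one hydrogen and the cyano group. The alkyne is a terminal one: C2 and C3 share the triple bond, with the trifluoromethyl group on C2 and a hydrogen on C3. On the right stands one neutral molecule with a five-membered ring of N7, C5, C2, C3 and C4. C4-C3 forms between the cyano-bearing carbon of the ylide and the hydrogen-bearing end of the alkyne. C5-C2 closes the ring between the methylene end and the carbon with the trifluoromethyl group. No pair of atoms bonded on the left is parted on the right, so the drawing has no bond that breaks. C3-C2, a triple bond on the left, is a double bond on the right. The double bond from the ylide's nitrogen to its cyano-bearing carbon is a single bond in the product, and both formal charges are gone. C4 is a stereocentre in the product, drawn with one configuration.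

In this class two molecules become one; everything here is at B3LYP-D3(BJ)/def2-SVP in the gas phase, the geometries and harmonic frequencies too; both reaction energies are taken between the separate, relaxed molecules of the two sides, the reactant side's energy being taken off the product side's. This step's reaction energy: -79.1 kcal/mol in electronic energy, -74.4 kcal/mol with zero-point energy; the correction is +4.7 kcal/mol. Every vibration keeps some energy even at absolute zero, its zero-point energy; one molecule made from two has more vibrations than the two had together. For the 22,029 computed steps of whatever class in which two molecules become one, the largest with 28 non-hydrogen atoms, the median correction is +4.5 kcal/mol, four in five from +3.4 kcal/mol to +5.6 kcal/mol; for a similar step of a class not counted here: add 4.5 kcal/mol to its electronic reaction energy; margin 1.1 kcal/mol. That margin comes from the classes counted, most of them cycloadditions, and holds less often outside them. The 482 steps counted for this class have their median correction at +4.8 kcal/mol, and four in five of the corrections lie between +4.2 kcal/mol and +5.8 kcal/mol; the step told here stands inside that range. For a further step of the class: add 4.8 kcal/mol to its electronic reaction energy to obtain the one with zero-point energy; margin 1.0 kcal/mol (how far that range reaches from its median); the two margins come from how far the corrections scatter; the error of the level itself is in neither. For this step the coarser estimate is -74.6 kcal/mol, the computed value -74.4 kcal/mol: 0.2 kcal/mol away, inside the coarser rule's margin of 1.1 kcal/mol. By the class's rule the estimate is -79.1 kcal/mol plus 4.8 kcal/mol, or -74.3 kcal/mol: a gap of 0.1 kcal/mol to the computed -74.4 kcal/mol, inside that rule's margin of 1.0 kcal/mol; here the class's rule comes nearer.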